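Look at the reaction `C/[CH:8]=[CH:6]\[CH:7]=[CH:9]/N>>C[CH:8]1[CH:6]=[CH:7][CH:9]1N` with me. The forecaster thought at once of a four-electron ring closure. It reasoned that the two end carbons would turn in the same sense as they meet.

Before we go on with that reasoning, read the drawn structures yourself. The reactant `C/[CH:8]=[CH:6]\[CH:7]=[CH:9]/N` is an open chain of four labelled carbons, with a methyl group on C8 and an amino group on C9. What changes between the two drawings? C9-C8 forms. C9-C7 drops to a single bond. C7-C6 rises to a double bond. C6-C8 drops to a single bond. The product `CC1C=CC1N` is a ring of four carbons, and the reacting atoms at the saddle point form a ring of four atoms as well.

Now the forecast. The forecaster reasoned that a small ring in place of an open diene should cost energy. It inferred that the saddle point would therefore look like the product, and that the new bond would already be rather short there. The forecaster argued that the methyl group and the amino group would both have to turn close to the forming bond. It thought that the lone pair of the amino group would resist being turned toward that bond, and that this would add to the cost. The forecaster assumed that the reactant would prefer a stretched shape, so that folding it would count toward the barrier too. From all this it expected a demanding climb.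

What does the calculation say of the saddle point? A word on the quantities: the bond orders are of Wiberg's kind, in the IAO basis and the charges are IAO charges, at B3LYP-D3(BJ)/def2-SVP on the data set's geometries. The calculation gives a C9-C8 distance of 2.29 Å at the transition state and a C9-C8 bond order of 0.49. How far has this bond come? C9-C8 has made 48% of its change in bond order. For the other ring bonds the calculation gives a C9-C7 bond order of 1.25, a C7-C6 bond order of 1.61 and a C6-C8 bond order of 1.33. On the two carbons that meet, it finds a charge of 0.01 e on C9 and a charge of -0.18 e on C8.

Now you need energies, and a convention for them: unless something else is named, an energy here is an electronic energy at B3LYP-D3/TZVP in the gas phase, and a barrier is counted from the reactant as the data set optimised it on its own. The energies are the RGD1 data set's own, at B3LYP-D3/TZVP; the set assigned the saddle point to this reaction with a trained classifier and reports no path followed from it at a DFT level; bond orders and charges are ours, at B3LYP-D3(BJ)/def2-SVP on the data set's geometries. How high is the climb? The calculation gives a barrier of 60.6 kcal/mol in electronic energy at B3LYP-D3/TZVP in the gas phase (above the reactant as the data set optimised it on its own). Where does the ring stand in energy? The calculation gives a reaction energy of 20.4 kcal/mol in electronic energy at B3LYP-D3/TZVP in the gas phase (between the molecules of the two sides, each as the data set optimised it on its own). And the way back? For ring opening it gives a 40.2 kcal/mol reverse barrier in electronic energy at B3LYP-D3/TZVP in the gas phase (above the product as the data set optimised it on its own).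

That leaves the verdicts, item by item. On the height of the climb: the blind forecast of 47.0 kcal/mol for the barrier in electronic energy at B3LYP-D3/TZVP in the gas phase (above the reactant as the data set optimised it on its own) came out 13.6 kcal/mol too low. On the new bond: the blind forecast of 2.15 Å for C9-C8 at the transition state came out 0.14 Å too short, which counts as a hit. On where the saddle point lies: the blind forecast that the transition state would be late does not hold: the transition state is central.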